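The pentafluoroethyl member: `FC(F)(F)C(F)(F)[CH:5]=[CH2:3].Fc1cc(F)cc([C:2](=[O:1])[O:7][OH:9])c1>>FC(F)(F)C(F)(F)[C@@H:5]1[CH2:3][O:9]1.Fc1cc(F)cc([C:2]([OH:1])=[O:7])c1`. The acetoxy member: `CC(=O)O[CH:5]=[CH2:3].Fc1cc(F)cc([C:2](=[O:1])[O:7][OH:9])c1>>CC(=O)O[C@H:5]1[CH2:3][O:9]1.Fc1cc(F)cc([C:2]([OH:1])=[O:7])c1`. Taken from left to right as drawn, the one reaction is an epoxidation of an alkene by a peracid (the Prilezhaev reaction) and so is the other.

Same in both: on the left-hand side the peracid, with C2 double-bonded to O1 and single-bonded to O7, and the chain running on from O7 through O9 to H9; on the right-hand side the carboxylic acid that remains of it. Beside the peracid on the left stands a terminal alkene, C3 double-bonded to C5. Beside the acid on the right stands an epoxide. C3, C5 and O9 make up its ring. For both members, three bonds stand on the right-hand side that the left-hand side lacks: C3-O9, C5-O9 and H9-O1. Two bonds of the left-hand side are gone: O9-H9 and O9-O7. C3-C5 drops to a single bond. C2-O1 drops to a single bond, and O7-C2 rises to a double bond. The one group changed from one member to the other stands on C5: in the pentafluoroethyl member it is joined through carbon, in the acetoxy member through its single-bonded oxygen. On the left-hand side C5 is an alkene carbon; on the right-hand side it is a ring carbon of the epoxide, bonded to O9. On each side the group sits directly on an atom whose bonds change.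

One definition serves both members: right-hand side less left-hand side, taken between the separate, relaxed molecules of the two sides; the reaction energies compared are electronic ones, for the gas phase; at neither level is a structure relaxed again: reactants and products stand as optimised at B3LYP-D3(BJ)/def2-SVP; two reaction energies within 1.0 kcal/mol of each other are too close to call; otherwise the more negative one is named as the lower. For the reaction energy at M06-2X/def2-TZVP the calculation returns -52.4 kcal/mol for the pentafluoroethyl member and -54.7 kcal/mol for the acetoxy member: the acetoxy member is lower in reaction energy by 2.3 kcal/mol. The pentafluoroethyl member has a reaction energy of -48.8 kcal/mol at ωB97M-V/def2-TZVP, the acetoxy member one of -51.6 kcal/mol; the difference comes to 2.8 kcal/mol, and the lower value belongs to the acetoxy member. The acetoxy member's reaction energy less the pentafluoroethyl member's equals the energy of an exchange on paper, in which the acetoxy member's reaction runs forwards and the pentafluoroethyl member's backwards. Between M06-2X/def2-TZVP and ωB97M-V/def2-TZVP the shifts in reaction energy are +3.6 kcal/mol for the pentafluoroethyl member, +3.1 kcal/mol for the acetoxy member; with its sign, the difference is -2.3 kcal/mol before and -2.8 kcal/mol after the change, 0.5 kcal/mol apart. The count for this class covers 570 pairs built from 412 reactions: signs aside, the median is 3.1 kcal/mol for a reaction energy's shift and 0.1 kcal/mol for a difference's change, and 0.4 kcal/mol bounds the change in eight pairs out of ten; 315 pairs can be ranked at M06-2X/def2-TZVP, and at ωB97M-V/def2-TZVP the ranking is unchanged in 292, reversed in none and lost, as too close, in 23; that count includes this pair. Looking ahead to the next pair of this class, estimate the difference at ωB97M-V/def2-TZVP by the one at M06-2X/def2-TZVP; eight times out of ten the two lie within 0.4 kcal/mol; in 292 of the 315 ranked pairs the lower member stays the same; the 0.1 kcal/mol of a difference compares with 3.1 kcal/mol for a reaction energy on its own: at least double; the counts compare one setting with the other and give no verdict on either level. This pair: a change of 0.5 kcal/mol in the difference, outside the 0.4 kcal/mol that covers eight pairs in ten; the acetoxy member stays the lower member, at M06-2X/def2-TZVP and at ωB97M-V/def2-TZVP.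

How often such an estimate holds was counted on some computed cases of the class; for further cases it may hold less often.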